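Look at `C[O:2]/[C:5](=[CH:9]\O)[NH2:1]` beside `C[O:2][CH:9](O)[C-:5]=[NH2+:1]`, with nothing but the drawings to go on. The forecaster pictured the methoxy oxygen sliding from one alkene carbon to its neighbour through a bridged arrangement. It reasoned that O2 would be partly bound to both carbons at once. You can read the bookkeeping off the structures yourself: C5-O2 breaks, C9-O2 forms, and the amino group on C5 and the hydroxyl group on C9 keep their places.

What did the forecaster think of the product? The forecaster judged it to be strongly destabilised, with a formal negative charge on C5 next to a positively charged nitrogen. It reasoned that a step so costly in energy should have a transition state looking like the product. The forecaster therefore expected the new bond to be the shorter of the two at the saddle point, and it expected the old bond to be well stretched.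

And the height of the climb? The forecaster argued that an oxygen bridging two carbons would overlap poorly with both and would carry positive character. It thought that C5 would have to accept negative charge as the oxygen leaves. The forecaster assumed that the amino group and the hydroxyl group would help somewhat, but it expected the bridged structure to stay costly.

Now you can turn to the optimised saddle point, where O2, C5 and C9 form a three-membered ring. It carries a single imaginary frequency of 621i cm-1. Where does the new bond stand? The geometry has C9-O2 measuring 2.02 Å at the transition state, and the forecast of 1.85 Å for C9-O2 came out 0.17 Å too short. The old bond comes next, with C5-O2 measuring 1.87 Å. On that distance, the forecast of 2.05 Å for C5-O2 came out 0.18 Å too long.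

How far has each bond changed? You need a convention for this: bond orders are Wiberg bond orders in the IAO basis and charges are IAO charges, at B3LYP-D3(BJ)/def2-SVP. By that count C9-O2 has covered 31% of the way to its product bond order at the transition state, while C5-O2 has covered 54% of the way to its product bond order. The two can also be averaged: on average the two forming and breaking bonds stand at 42% of their change in bond order. The blind forecast that the transition state would be late does not hold: this is a central transition state.

The energy remains. A word on bookkeeping beforehand: barriers are counted from the minimum at the reactant end of the path; unless something else is named they are given in electronic energy, in the gas phase, at M06-2X/def2-TZVP//B3LYP-D3(BJ)/def2-SVP. The shift of the methoxy group costs a barrier of 78.4 kcal/mol in electronic energy above the minimum at the reactant end of the path at M06-2X/def2-TZVP//B3LYP-D3(BJ)/def2-SVP in the gas phase. For this height, the blind forecast of 52.0 kcal/mol for the barrier in electronic energy above the minimum at the reactant end of the path at M06-2X/def2-TZVP//B3LYP-D3(BJ)/def2-SVP in the gas phase came out 26.4 kcal/mol too low.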